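`CC(=O)c1ccc([C:8](=[CH2:7])[N-:9][N+:4]#[C:1]C)cc1`

Which of the bonds C1-C7, N9-C8, C1-N4 and C8-C7 have to be made, and which change their order, in `CC(=O)c1ccc([C:8](=[CH2:7])[N-:9][N+:4]#[C:1]C)cc1>>CC(=O)c1ccc([C:8]2=[N:9][N:4]=[C:1](C)[CH2:7]2)cc1`? As drawn, from left to right, this step is a 1,5-electrocyclisation of an N-vinyl nitrile imine.

C1-C7 is the one new bond: it forms between the two ends of a chain of reacting atoms, and no bond breaks outright as drawn. N9-C8 rises to a double bond. C8-C7 drops to a single bond. C1-N4 is drawn as a triple bond in the reactant and as a double bond in the product.

The reactant is neutral overall and carries two formal charges side by side: N9 is drawn with a negative charge and N4 with a positive one, and these two nitrogen atoms are bonded to each other. The chain runs C7, C8, N9, N4, C1. C7 is a terminal methylene carbon, double-bonded to C8. C8 bears a benzene ring in addition to C7 and N9. N4 is linked by its triple bond to C1, and C1 bears a methyl group. On the benzene ring an acetyl group stands para to C8, and it is drawn unchanged on both sides of the arrow.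

The product holds a new five-membered ring of C1, N4, N9, C8 and C7, with no formal charges left. N9-C8 and C1-N4 are its two double bonds, and C7 is now a ring methylene between C8 and C1. C8 bears the benzene ring and C1 the methyl group.

Electronic energies in the gas phase, barriers from the reactant at its lowest located minimum; both levels on geometries from B3LYP-D3(BJ)/def2-SVP. At B3LYP-D3(BJ)/def2-SVP this step's barrier is 17.5 kcal/mol, at ωB97M-V/def2-TZVP 14.6 kcal/mol: a move by -2.9 kcal/mol. The class's own record, 52 steps computed alike: a median move of -3.2 kcal/mol, eight of ten from -4.3 kcal/mol to -2.9 kcal/mol: this step lies at the upper edge of that span. Add the class's median to a barrier at B3LYP-D3(BJ)/def2-SVP: in eight of ten or more of these steps the sum lay within 1.1 kcal/mol of the barrier at ωB97M-V/def2-TZVP; on a next step of the class allow for as much. This step's own sum, 14.3 kcal/mol, misses its barrier at ωB97M-V/def2-TZVP by 0.3 kcal/mol: within the allowance; taken as it is, the barrier at B3LYP-D3(BJ)/def2-SVP misses that at ωB97M-V/def2-TZVP by 2.9 kcal/mol; this step is itself among the 52 steps counted.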